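How much of this step can a person work out from the structures alone, and how close does that come to the calculation?

Begin with what the forecaster could see, and what not. It had the drawn structures, the bonds that change, the level of theory, the medium and the question; it had no number from the calculation. You can look at the same thing yourself: `C/[N+:4]([CH2-:8])=[CH:7]/[C:2](C)=O.C[C:1]([N+](=O)[O-])=[CH2:6]>>C[N:4]1[CH2:8][C@:1](C)([N+](=O)[O-])[CH2:6][C@H:7]1[C:2](C)=O`. As drawn, from left to right, this step is a 1,3-dipolar cycloaddition of an azomethine ylide to an alkene. Partner A is `[CH2-:8]/[N+:4](C)=[CH:7]\[C:2](C)=O`, which bears C2, N4, C7 and C8, and partner B is `[CH2:6]=[C:1](C)[N+](=O)[O-]`, which bears C1 and C6.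

Read the drawing slowly. C7 and C8 are the two ends of the three-atom unit around N4, with an acetyl group on C7, a methyl group on N4 and nothing but hydrogens on C8. In partner B, C6 is a bare methylene end, while C1 bears a methyl group and the nitro group. Two new bonds form, C7-C6 and C8-C1. The product holds a five-membered ring.

From these structures the forecaster reasoned that C8 should be strongly nucleophilic. It reasoned that the nitro group should make partner B a strong acceptor. The forecaster concluded that such a well-matched pair should face a low barrier. For the lengths, it expected C7-C6 to be the tighter contact at the transition state, since C6 should be the more electrophilic end of the alkene. The forecaster expected C8-C1 to stay long, since C1 would become a quaternary carbon carrying methyl and nitro groups. It judged that a low barrier and a large release of energy on closing the ring should place the transition state early.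

Which orbitals face each other once the partners meet? The calculation places the HOMO of partner A at -5.2 eV at B3LYP-D3(BJ)/def2-SVP and the LUMO of partner B at -2.5 eV at B3LYP-D3(BJ)/def2-SVP. On the opposite pairing lie the HOMO of partner B at -8.1 eV at B3LYP-D3(BJ)/def2-SVP and the LUMO of partner A at -1.3 eV at B3LYP-D3(BJ)/def2-SVP. The gap from the HOMO of partner B to the LUMO of partner A at B3LYP-D3(BJ)/def2-SVP, 6.8 eV, is larger than the gap from the HOMO of partner A to the LUMO of partner B at B3LYP-D3(BJ)/def2-SVP, 2.7 eV.

Now the height of the pass. Unless something else is named, an energy here is an electronic energy with zero-point energy at ωB97M-V/def2-TZVP on geometries from B3LYP-D3(BJ)/def2-SVP in the gas phase and a barrier is counted from the separated molecules. The computed profile has a barrier that comes to 6.7 kcal/mol above the complex of the two partners, in electronic energy with zero-point energy at ωB97M-V/def2-TZVP//B3LYP-D3(BJ)/def2-SVP in the gas phase. For the same saddle point the calculation also gives a barrier that comes to -1.7 kcal/mol above the separated molecules, in electronic energy with zero-point energy at ωB97M-V/def2-TZVP//B3LYP-D3(BJ)/def2-SVP in the gas phase. The blind forecast of 8.0 kcal/mol for the barrier in electronic energy with zero-point energy above the separated molecules at ωB97M-V/def2-TZVP//B3LYP-D3(BJ)/def2-SVP in the gas phase turned out 9.7 kcal/mol too high. The minus sign means that the saddle point lies below the separated molecules, which first bind to a complex 8.4 kcal/mol below them. For the step as a whole there is a reaction energy of -53.1 kcal/mol between the separate, relaxed molecules of the two sides, in electronic energy with zero-point energy at ωB97M-V/def2-TZVP//B3LYP-D3(BJ)/def2-SVP in the gas phase.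

What does the saddle point look like? The optimised structure has a single imaginary frequency of 297i cm-1. Here the structure shows C7-C6 at 2.24 Å at the transition state. The forecast of 2.15 Å for C7-C6 turned out 0.09 Å too short, which counts as a hit. At the other end of the ring-to-be stands C8-C1 at 2.44 Å. The forecast of 2.55 Å for C8-C1 turned out 0.11 Å too long, which counts as a hit. The path closes with C7-C6 at 1.54 Å at the product end of the path and C8-C1 at 1.57 Å.

How do these two bonds share the motion across the saddle point? C7-C6 makes up 55% of the stretching of the two forming bonds in the imaginary mode, and C8-C1 makes up 45% of the stretching of the two forming bonds in the imaginary mode.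

Now the electrons. The charges are IAO charges and the bond orders are of Wiberg's kind, in the IAO basis, at B3LYP-D3(BJ)/def2-SVP. How much charge has crossed at the saddle point? Partner A has given up 0.25 e of charge at the transition state, and partner B has taken up 0.25 e of charge at the transition state. The forming bonds appear with C7-C6 with a bond order of 0.36 at the transition state and C8-C1 with a bond order of 0.22. Within the partners the structure has C6-C1 with a bond order of 1.48, C7-C2 with a bond order of 1.11 and C8-N4 with a bond order of 1.45. Along the path the bonds change in one stage.

How far have the forming bonds come by then? C7-C6 stands at 33% of its change in bond order at the transition state, and C8-C1 stands at 22% of its change in bond order. On average the two forming bonds stand at 28% of their change in bond order. The blind forecast that the transition state would be early holds: this is an early transition state.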